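A: Take this step. `[Pd+:2](<-[P:5](C(C)(C)C)(C(C)(C)C)C(C)(C)C)([c:6]1c(OC)c(nc(NCc2ccccc2)n1)N1CCN(CC1)C)<-[OH:3][B-:4]1(OCCO1)[c:1]1ccc(cc1)F>>[Pd:2](<-[P:5](C(C)(C)C)(C(C)(C)C)C(C)(C)C)(<-[OH:3][B:4]1OCCO1)([c:6]1nc(NCc2ccccc2)nc(c1OC)N1CCN(CC1)C)[c:1]1ccc(F)cc1` Pd2-C1 forms and C1-B4 breaks. The origin of both geometries and energies is OrbMol v2, a neural network potential.

B: What sits on Pd2?

A: The phosphine is tri-tert-butylphosphine, bound through P5. Pd2 also carries C6 of a pyrimidine ring with methoxy, benzylamino and methylpiperazinyl groups, and O3, a hydroxy oxygen that sits on B4 as well. The drawing gives Pd2 a positive charge.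

B: And on B4?

A: O3, the oxygens of a ring closed by an ethane bridge, and C1 of a fluorophenyl ring. B4 carries the negative charge.

B: Which group moves?

A: The fluorophenyl ring. The step is an aryl transfer from boron to palladium (a transmetalation).

B: Does the drawing tell us how C1 and Pd2 stand at the start?

A: C1 already touches Pd2 at the start, though the drawing shows no bond between the two. In the starting form Pd2-C1 is 2.44 Å, at the top of the barrier 2.18 Å, in the final form 2.06 Å.

B: How far does the old bond on boron go?

A: In the starting form C1-B4 is 1.63 Å, at the top of the barrier 2.00 Å. The angle Pd2-C1-B4 is 87° in the starting form and 77° at the top of the barrier.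

B: And the link between boron and oxygen?

A: B4-O3 is 1.55 Å in the starting form, 1.45 Å at the top of the barrier and 1.39 Å in the final form. In the end drawing, Pd2 holds P5, O3, C6 and C1, while B4 keeps O3 and its ring, and both centres are neutral.

B: What shape does Pd2 take during the transfer?

A: At the top of the barrier the four atoms on Pd2 pair off, C1 across from P5 and O3 across from C6. The angle P5-Pd2-C1 passes from 173° at the top of the barrier to 174° in the final form. Pd2-C6 moves from 1.95 Å in the starting form to 1.96 Å at the top of the barrier and to 1.96 Å in the final form.

B: What stands behind the energies?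

A: The potential imitates ωB97M-V/def2-TZVPD.

B: How are they read?

A: Barriers start from the first minimum, as gas-phase electronic energy, except where stated. The step needs a barrier of 8.6 kcal/mol in electronic energy and a barrier of 8.4 kcal/mol in free energy at 298 K, low modes after Grimme. The path was traced from one initial conformer.

B: Where does it end?

A: Counted from the start, the final form is 2.9 kcal/mol lower in electronic energy. In free energy at 298 K the end lies at -3.1 kcal/mol against the start. The final form faces a return barrier of 11.5 kcal/mol in electronic energy.

B: And the rest of the cycle?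

A: Just this one step of the cycle was calculated.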